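Start, as you always can, with the drawing, and with what sits on and next to the atoms that react: `C/[N:9]=[C:8](\c1ccc(Cl)cc1)[O:2][c:5]1ccccc1>>C[N:9]([C:8](c1ccc(Cl)cc1)=[O:2])[c:5]1ccccc1`. As drawn, from left to right, this step is a Chapman rearrangement. What do you see at C8 in the reactant? C8 carries a para-chlorophenyl group, the oxygen O2 and, through a double bond, the nitrogen N9, and there is no hydrogen on it. What does N9 carry? It has a methyl group as its one other partner. And O2? It is the bridge between C8 and C5, and C5 is the ring carbon of a phenyl group that has no substituent at all: both ring carbons next to C5 bear hydrogen, and the chlorine stands on the other ring, para to the carbon joined to C8. You can name the reactant from this: it is an aryl imidate. What is the molecule on the right? It is an amide, with O2 as its carbonyl oxygen and N9 as its nitrogen. Which bonds have to change between the two? C5-O2 breaks, and C5 passes from O2 to N9, where C5-N9 forms. At the centre carbon, O2-C8 rises to a double bond and C8-N9 drops to a single bond. The phenyl group has crossed between the two atoms flanking C8, from one end of that three-atom unit to the other.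
The structures are the gas-phase ones throughout, and a solvent model is laid on them in single-point calculations; a barrier is counted from the reactant at its lowest located minimum; barriers are told in electronic energy, at B3LYP-D3(BJ)/def2-SVP. From the gas phase to a conductor-like polarizable continuum model of acetonitrile this step's barrier goes from 39.6 kcal/mol to 38.1 kcal/mol, and the shift is -1.5 kcal/mol. Across the 151 steps counted in this class, this change of medium moves the barrier by -2.1 kcal/mol in the median; -3.5 kcal/mol to -1.1 kcal/mol covers eight of ten steps; this step, itself counted, lies within that span. Where a further step of this class comes in, to get the barrier in the conductor-like model of acetonitrile, take 2.1 kcal/mol off the one in the gas phase, the margin being 1.4 kcal/mol (so far does the span reach from its median); no error of a continuum model is in that margin, only the spread of the shift; at 1.4 kcal/mol the margin is over half of the median's 2.1 kcal/mol: the rule says which way the barrier shifts rather than how far. Worked through for this step, 39.6 kcal/mol less 2.1 kcal/mol equals 37.5 kcal/mol; in the conductor-like model of acetonitrile the calculation finds 38.1 kcal/mol, a distance of 0.6 kcal/mol, inside the margin; without the 2.1 kcal/mol of the rule the gap is 1.5 kcal/mol.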